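`CS[C:4](=[S:9])[O:5][CH2:1][CH2:3]c1ccc(C(C)=O)cc1`

Note to self, for this one saddle point. The ring to hold in mind is the one the reacting atoms form at the saddle point, six atoms in all, H3, C3, C1, O5, C4 and S9, and it belongs to this reaction: `CS[C:4](=[S:9])[O:5][CH2:1][CH2:3]c1ccc(C(C)=O)cc1>>CS[C:4]([SH:9])=[O:5].CC(=O)c1ccc([CH:3]=[CH2:1])cc1`.

Left side first. S9 is doubly bonded to C4, and C4 also carries O5 and a methylthio group. O5 is bonded to C1, C1 to C3, and C3 holds H3 and the benzene ring with its acetyl group para to the chain. On the right side, the former H3 stands on S9, O5 is doubly bonded to C4, and C3 and C1 make up the vinyl group on that same ring. So H3-S9 forms, H3-C3 breaks and C1-O5 breaks. C3-C1 rises to a double bond, O5-C4 rises to a double bond, and C4-S9 drops to a single bond.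

The step drawn here, read from left to right, is a Chugaev elimination.

The saddle point and the minima on both sides were optimised at B3LYP-D3(BJ)/def2-SVP in the gas phase. Every other level here is a single point on those structures. How high is the barrier on these structures? What does each of the other levels give for it? And what reaction energy goes with each level?

A word on the numbers first: energies are given in electronic energy at B3LYP-D3(BJ)/def2-SVP in the gas phase, unless something else is named, and a barrier is counted from the reactant at its lowest located minimum. Leaving the reactant means crossing a 37.5 kcal/mol barrier at B3LYP-D3(BJ)/def2-SVP in the gas phase, in electronic energy, above the reactant at its lowest located minimum. With the basis set swapped, the same saddle point carries a 38.6 kcal/mol barrier at B3LYP-D3(BJ)/6-31G(d)//B3LYP-D3(BJ)/def2-SVP in the gas phase, in electronic energy, above the reactant at its lowest located minimum. Single points with another functional and another basis set yield a 44.1 kcal/mol barrier at M06-2X/6-311+G(d,p)//B3LYP-D3(BJ)/def2-SVP in the gas phase, in electronic energy, above the reactant at its lowest located minimum. The remaining single point returns a 43.4 kcal/mol barrier at ωB97M-V/def2-TZVP//B3LYP-D3(BJ)/def2-SVP in the gas phase, in electronic energy, above the reactant at its lowest located minimum.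

Now the two sides of the reaction, in the same order of levels. Taking `CSC(=S)OCCc1ccc(C(C)=O)cc1` apart into `CSC(=O)S` and `C=Cc1ccc(C(C)=O)cc1` comes with an 11.9 kcal/mol reaction energy at B3LYP-D3(BJ)/def2-SVP in the gas phase, in electronic energy, between the separate, relaxed molecules of the two sides. The swapped basis set yields a 14.9 kcal/mol reaction energy at B3LYP-D3(BJ)/6-31G(d)//B3LYP-D3(BJ)/def2-SVP in the gas phase, in electronic energy, between the separate, relaxed molecules of the two sides. The next single point on the same minima returns a 13.1 kcal/mol reaction energy at M06-2X/6-311+G(d,p)//B3LYP-D3(BJ)/def2-SVP in the gas phase, in electronic energy, between the separate, relaxed molecules of the two sides. The remaining one carries an 11.1 kcal/mol reaction energy at ωB97M-V/def2-TZVP//B3LYP-D3(BJ)/def2-SVP in the gas phase, in electronic energy, between the separate, relaxed molecules of the two sides.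

Back to the barrier, this time as shifts against the geometry's own level, in that same order. With the basis set swapped, going from B3LYP-D3(BJ)/def2-SVP to B3LYP-D3(BJ)/6-31G(d)//B3LYP-D3(BJ)/def2-SVP, in electronic energy in the gas phase, raises the barrier, counted from the reactant at its lowest located minimum, by 1.1 kcal/mol. Next in the list, going from B3LYP-D3(BJ)/def2-SVP to M06-2X/6-311+G(d,p)//B3LYP-D3(BJ)/def2-SVP, in electronic energy in the gas phase, raises the barrier, counted from the reactant at its lowest located minimum, by 6.6 kcal/mol. Closing the list, going from B3LYP-D3(BJ)/def2-SVP to ωB97M-V/def2-TZVP//B3LYP-D3(BJ)/def2-SVP, in electronic energy in the gas phase, raises the barrier, counted from the reactant at its lowest located minimum, by 5.9 kcal/mol.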